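`C[C:3](=[CH2:7])[C:2](C(F)F)=[N+:5]=[N-:8]`

Look first at what stays the same in both reactions. C2 carries the diazo group, N5 and N8, and is joined to C3, which bears a methyl group and the methylene end C7. You can read all of this in the difluoromethyl case as drawn: `C[C:3](=[CH2:7])[C:2](C(F)F)=[N+:5]=[N-:8]>>C[C:3]1=[C:2](C(F)F)[N:5]=[N:8][CH2:7]1`. The product `C[C:3]1=[C:2](C(F)F)[N:5]=[N:8][CH2:7]1` has a five-membered ring. What has to happen to get there? C7-N8 forms and closes that ring, C3-C2 rises to a double bond, and C7-C3 and C2-N5 each drop to a single bond.

So what is changed? One group, the one on C2: difluoromethyl in one member, cyclopentyl in the other, `[CH2:7]=[C:3](C)[C:2](=[N+:5]=[N-:8])C1CCCC1`. The group does not sit on either end of the new bond. It sits on C2, an atom of the ring, two bonds from N8. Does a change at that position reach the barrier? Does it reach the new bond? And does it reach the end of the step?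

Start with the energies. Here the level is ωB97M-V/def2-TZVP//B3LYP-D3(BJ)/def2-SVP in the gas phase, energies are told in electronic energy and a barrier is measured from the minimum at the reactant end of the path, save where something else is named. How high is each barrier? Going from the cyclopentyl member to the difluoromethyl member raises the barrier in electronic energy above the minimum at the reactant end of the path at ωB97M-V/def2-TZVP//B3LYP-D3(BJ)/def2-SVP in the gas phase by 1.6 kcal/mol, from 23.6 kcal/mol to 25.2 kcal/mol.

Now go to the two transition states. The bond orders are of Wiberg's kind, in the IAO basis, at B3LYP-D3(BJ)/def2-SVP. Take C7-N8, the one bond drawn as forming: how far has it come in each member? The share of its change in bond order that C7-N8 has made at the transition state of the cyclopentyl member, 38%, and that at the transition state of the difluoromethyl member, 40%, are about the same. And where does each saddle point stand on its path? The transition state of the cyclopentyl member is early, and the transition state of the difluoromethyl member is central.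

What about the end of the step, with the ring closed? The reaction energy in electronic energy between the minima at the two ends of the path at ωB97M-V/def2-TZVP//B3LYP-D3(BJ)/def2-SVP in the gas phase for the cyclopentyl member, -18.5 kcal/mol, is lower than that for the difluoromethyl member, -15.0 kcal/mol.

Now take the method used for the geometries, and set its two barriers beside the pair you have just seen. The cyclopentyl member has a barrier for the cyclopentyl member of 22.8 kcal/mol in electronic energy above the minimum at the reactant end of the path at B3LYP-D3(BJ)/def2-SVP in the gas phase. The difluoromethyl member has a barrier for the difluoromethyl member of 24.3 kcal/mol in electronic energy above the minimum at the reactant end of the path at B3LYP-D3(BJ)/def2-SVP in the gas phase.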